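The groups at the reacting atoms can be read from the labelled reactant, `COc1cccc([C:3]2=[CH:1][CH2:8][CH:10]=[CH:6][CH2:7]2)c1`. Its six-membered carbocycle carries one substituent, an aryl group on C3, and this aryl group holds a methoxy group meta to the carbon joined to C3. The other five ring carbons carry hydrogen atoms alone. C7 and C8 are the two methylene carbons of the ring: H7 sits on C7 and H8 sits on C8, and each of these carbons also carries a second hydrogen. They stand three ring bonds apart by either route around the ring. C7 is bonded to C3 and C6, so one methylene carbon stands directly beside the aryl-bearing carbon. C8 is bonded to C1 and C10, so the other methylene carbon has two neighbours that each bear a hydrogen, and it lies two ring bonds from C3. C1, C10 and C6 carry no group beyond their hydrogen. The two ring double bonds as drawn are C1-C3 and C6-C10.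

The reaction as drawn is `COc1cccc([C:3]2=[CH:1][CH2:8][CH:10]=[CH:6][CH2:7]2)c1>>COc1cccc(-[c:3]2[cH:1][cH:8][cH:10][cH:6][cH:7]2)c1.[H][H]`. As drawn, from left to right, this step is a loss of dihydrogen from a cyclohexa-1,4-diene to an arene.

The products are the biaryl `COc1cccc(-[c:3]2[cH:1][cH:8][cH:10][cH:6][cH:7]2)c1` and dihydrogen, `[H][H]`. Two bonds break in this step, H8-C8 and C7-H7, one from each methylene carbon. One bond forms, the new bond H8-H7, and it joins the two hydrogens just named. The second hydrogen on C7 and the second hydrogen on C8 stay in place, and both carbons end as ring carbons bearing one hydrogen each. Around the ring, C8-C1, C8-C10, C3-C7 and C7-C6 are drawn single in the reactant, and each gains double-bond character in the arene ring. C1-C3 and C6-C10 give up part of their double-bond character in that ring. All six ring bonds are thus touched by the step. The aryl group stays on C3, and its methoxy group stays on that aryl ring, outside the set of bonds that change.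

How far a bond has come means the share that it has made of its change in Wiberg bond order between the path's two ends; energies are electronic, at B3LYP-D3(BJ)/def2-SVP, in the gas phase, counted from the minimum at the reactant end of the path. The step has a barrier of 46.2 kcal/mol and a reaction energy of -2.9 kcal/mol. The saddle point has H8-H7 at 1.03 Å (bond order 0.42), H8-C8 at 1.50 Å (bond order 0.46) and C7-H7 at 1.50 Å (bond order 0.47). On the mean the three forming and breaking bonds have come 47% of their way at the saddle point; the 45 steps of its class computed alike show a median of 47%, eight of ten between 46% and 48%: this step lies at that median. Of these steps the half with a reaction energy of -3.4 kcal/mol or under has its saddle points at a median of 46%, the other half at 48%: in this class the bonds have come less far at the saddle points of the more downhill steps; this step is of the less downhill half. Three classes, computed alike and ordered by their median reaction energies, each with that median and, behind it, the median of how far the bonds have come at its saddle points: a 1,3-dipolar cycloaddition of a diazo compound to an alkyne, 233 steps: -44.0 kcal/mol, 27%; a hetero-Diels-Alder reaction of a heterodiene with an alkene, 165 steps: -29.0 kcal/mol, 35%; this step's class, 45 steps: -3.4 kcal/mol, 47%.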